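`C[c:8]1[n:4][n:6][n:2](-c2ccc(-c3c(F)c(F)c(F)c(F)c3F)cc2)[n:1]1`

A methyl group sits on C8 and an aryl group on N2 of this tetrazole, and the other three ring atoms, N1, N4 and N6, carry no substituent: `C[c:8]1[n:4][n:6][n:2](-c2ccc(-c3c(F)c(F)c(F)c(F)c3F)cc2)[n:1]1>>C[C:8]#[N+:1][N-:2]c1ccc(-c2c(F)c(F)c(F)c(F)c2F)cc1.[N:4]#[N:6]`.

The step drawn here, read from left to right, is a loss of dinitrogen from a 2,5-disubstituted tetrazole to a nitrile imine.

The ring of the reactant has five atoms, one carbon and four nitrogens, and runs C8, N4, N6, N2, N1 and back to C8. So C8 lies between N1 and N4, and N2 lies between N1 and N6. The aryl group on N2 is a benzene ring bonded to N2 through one of its carbons. At the para position of that ring stands a second benzene ring, and this second ring bears five fluorine atoms, one on each carbon open to a substituent. Neither the methyl group nor the aryl group is touched in the drawn change: both keep their bonds to C8 and N2.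

Two bonds of the ring break: C8-N4 and N2-N6. They lie on either side of the N4 and N6 pair, so that pair leaves the ring as one unit, and the five-membered ring is gone. N1 and N2 remain bonded to each other. The new open chain runs from C8 through N1 to N2, with a triple bond drawn between C8 and N1, a formal positive charge on N1, and a formal negative charge on N2, which still bears the aryl group. N4 and N6 are now a free molecule joined by a triple bond. Both sides of the reaction are neutral overall.

Geometries from B3LYP-D3(BJ)/def2-SVP; on them electronic energies in the gas phase, barriers from the minimum at the reactant end of the path. 38.1 kcal/mol at B3LYP-D3(BJ)/def2-SVP, 45.8 kcal/mol at ωB97M-V/def2-TZVP: this step's barrier moves by +7.7 kcal/mol between the two. In its class, 40 steps computed alike, the same change comes to +7.5 kcal/mol in the median and to between +7.2 kcal/mol and +7.8 kcal/mol in eight of ten: this step lies inside that span. For a next step of this class computed alike: add the class's median to the barrier at B3LYP-D3(BJ)/def2-SVP and allow for 0.3 kcal/mol: so near the sum came to the barrier at ωB97M-V/def2-TZVP in eight of ten or more of these steps. For this step the sum is 45.6 kcal/mol and the barrier at ωB97M-V/def2-TZVP 45.8 kcal/mol: 0.2 kcal/mol apart, within the allowance.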